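Start with what sits on the reacting atoms. In `C[C:5]#[N+:6][O-:8]` the carbon C5 carries a methyl group and is tied to N6, which bears the formal positive charge; O8, at the open end, bears the negative one. In `COC(=O)[C:2](SC)=[CH2:7]` the alkene carbon C2 holds two groups, a methyl ester and a methylthio group, while its neighbour C7 is a plain methylene end with nothing but hydrogens.

The product `COC(=O)[C@:2]1(SC)[C:5](C)=[N:6][O:8][CH2:7]1` tells how the two molecules join. C5-C2 forms and O8-C7 forms. C2-C7 drops to a single bond, and C5-N6, drawn triple in the starting material, is a double bond in the product. The substituted carbon C2 thus ends up bonded to the carbon of the three-atom partner, and the methylene end C7 takes the oxygen. C2 becomes a carbon with four different neighbours: ester, sulfur, C5 and C7.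

At the saddle point the reacting atoms C2, C5, N6, O8 and C7 form a ring of five atoms, and the ester carbonyl group is s-trans to the reacting C2-C7 double bond.

What does it cost to bring the two molecules to that point? How much does the figure depend on the level chosen to evaluate it? And what is handed back once the bonds are made? A word on bookkeeping comes before any figure: energies are given in electronic energy at B3LYP-D3(BJ)/def2-SVP in the gas phase, unless something else is named, and a barrier is counted from the separated molecules.

For the level of the geometry itself, the calculation finds a barrier of 5.5 kcal/mol in electronic energy above the separated molecules at B3LYP-D3(BJ)/def2-SVP in the gas phase. The product side comes out with a -41.3 kcal/mol reaction energy in electronic energy between the separate, relaxed molecules of the two sides at B3LYP-D3(BJ)/def2-SVP in the gas phase.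

Next in line is the first of the two single-point levels, which has a barrier of 10.3 kcal/mol in electronic energy above the separated molecules at M06-2X/6-311+G(d,p)//B3LYP-D3(BJ)/def2-SVP in the gas phase. As for the shift, set against B3LYP-D3(BJ)/def2-SVP, M06-2X/6-311+G(d,p)//B3LYP-D3(BJ)/def2-SVP raises the barrier, counted from the separated molecules, by 4.8 kcal/mol, both in electronic energy in the gas phase. The ring closure here carries a -45.9 kcal/mol reaction energy in electronic energy between the separate, relaxed molecules of the two sides at M06-2X/6-311+G(d,p)//B3LYP-D3(BJ)/def2-SVP in the gas phase.

The remaining level yields a barrier of 8.2 kcal/mol in electronic energy above the separated molecules at PBE0-D3(BJ)/def2-TZVP//B3LYP-D3(BJ)/def2-SVP in the gas phase. Its energy of reaction appears as a -44.1 kcal/mol reaction energy in electronic energy between the separate, relaxed molecules of the two sides at PBE0-D3(BJ)/def2-TZVP//B3LYP-D3(BJ)/def2-SVP in the gas phase. Set against B3LYP-D3(BJ)/def2-SVP, PBE0-D3(BJ)/def2-TZVP//B3LYP-D3(BJ)/def2-SVP raises the barrier, counted from the separated molecules, by 2.7 kcal/mol, both in electronic energy in the gas phase.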